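What happens to the atoms in `N#CCC[S:9][O:1][CH2:7][C:4]#[CH:2]>>N#CCC[S@:9]([CH:2]=[C:4]=[CH2:7])=[O:1]`, and what barrier does this step have?

C2-S9 has to be made and C7-O1 has to be broken. As drawn, from left to right, this step is a [2,3]-sigmatropic rearrangement of a propargylic sulfenate to an allenyl sulfoxide.

Start with the reactant, a neutral open chain with no ring and no formal charge. S9 is a divalent sulfur, joined on one side to O1 and on the other to a two-carbon chain that ends in the cyano group. O1 links S9 to C7, a methylene carbon. C7 is joined to C4, and C4 is tied by a triple bond to C2, the terminal alkyne carbon, which bears one hydrogen. Counted along this chain, C2 stands four bonds from S9.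

One bond forms in this step and one breaks. C2-S9 forms, joining the terminal alkyne carbon to sulfur. C7-O1 breaks, which leaves O1 attached to S9 alone. Three bonds change their order: C4-C7 rises to a double bond, O1-S9 rises to a double bond, and C2-C4 drops to a double bond. At the saddle point the reacting atoms form a ring of five atoms: S9, O1, C7, C4 and C2.

The product has two cumulated double bonds running from C2 through C4 to C7, and C7 is now a terminal methylene. S9 now bears doubly bonded O1, the allenyl carbon C2 and the original chain, and it is drawn with a defined configuration. The two-carbon chain and its cyano group are unchanged.

Barriers from the reactant at its lowest located minimum, in electronic energy, in the gas phase, on geometries optimised at B3LYP-D3(BJ)/def2-SVP.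

At B3LYP/def2-SVP this step's barrier is 25.0 kcal/mol, at B3LYP-D3(BJ)/def2-SVP 23.2 kcal/mol: a move by -1.8 kcal/mol.

Its class, 65 steps computed alike, has a median of -2.3 kcal/mol for that change, with eight of ten from -4.0 kcal/mol to -0.8 kcal/mol: this step lies inside that span.

For a next step of this class computed alike: add the class's median to the barrier at B3LYP/def2-SVP and allow for 1.7 kcal/mol: in eight of ten or more of these steps the sum lay that near the barrier at B3LYP-D3(BJ)/def2-SVP.

On this step itself 25.0 kcal/mol with the median added gives 22.7 kcal/mol, 0.5 kcal/mol from the 23.2 kcal/mol at B3LYP-D3(BJ)/def2-SVP: within that allowance; without the median added the miss is 1.8 kcal/mol; this step is itself among the 65 steps counted.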